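Which bonds have to be made and which broken in `COC(=O)[C:2]1=[C:5](c2ccco2)[C@H:1]2CC[C@@H:4]1[C:9]2=[O:3]>>COC(=O)[C:2]1=[CH:4]CC[CH:1]=[C:5]1c1ccco1.[C-:9]#[O+:3]`? C1-C9 and C4-C9 break, and you can count no other bond lost outright. And what gets made? Look at the two sides and you find no pair of atoms that stands apart in the reactant and joined in the products. Every other change is a change of order between atoms that are already neighbours.

So take the reactant atom by atom, with its labels in front of you: `COC(=O)[C:2]1=[C:5](c2ccco2)[C@H:1]2CC[C@@H:4]1[C:9]2=[O:3]`. C9 is a ketone carbon bearing O3, and it is bonded to C1 and C4, so it forms a one-carbon bridge. Each of C1 and C4 carries one hydrogen. Two chains join them: one is made of two methylene groups, the other of C5 and C2, which share the double bond. The skeleton is therefore bicyclic, a six-membered ring of C1, C5, C2, C4 and the two methylene carbons, with C9 bridging C1 and C4. C2 carries the methyl ester group, and C5 carries the furan ring, attached through the carbon next to the ring oxygen.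

What happens to that six-membered ring? It keeps all six atoms and ends up in `COC(=O)[C:2]1=[CH:4]CC[CH:1]=[C:5]1c1ccco1`. Take away the bridge and C1 and C4 each have a bond to spare. C1-C5 rises to a double bond, C2-C4 rises to a double bond, and C5-C2 drops to a single bond. The bridge carbon departs with its oxygen as `[C-:9]#[O+:3]`, carbon monoxide, and C9-O3 rises to a triple bond as drawn. The product ring holds two double bonds joined through C5-C2, with the ester group and the furan ring on those two carbons.

How high is the saddle point for all of this?

Each number in a solvent rests on single points at the gas-phase geometries, in electronic energy at B3LYP-D3(BJ)/def2-SVP, and is set against the gas phase; the barrier is counted from the minimum at the reactant end of the path; up to 0.5 kcal/mol counts as about the same. The calculation finds a barrier of 34.9 kcal/mol in the gas phase for this step. For acetonitrile, the conductor-like model raises the barrier by 1.7 kcal/mol; SMD raises it by 2.5 kcal/mol. For toluene, the conductor-like model raises the barrier by 0.9 kcal/mol; SMD raises it by 1.9 kcal/mol. In the conductor-like model the barrier comes out 0.8 kcal/mol higher in acetonitrile than in toluene. Charges are IAO charges. The labelled atoms are the ring carbons C1, C2, C4 and C5, the bridge carbon C9 and its oxygen O3 as drawn: C1-C9 and C4-C9 break, C1-C5 and C2-C4 rise to double bonds, C5-C2 drops to a single bond, and C9-O3 rises to a triple bond. At the transition state the labelled atoms bear 0.43 e less charge, signs aside, than at the reactant end of the path. In every 100 steps computed alike whose labelled atoms bear over 0.10 e less charge, signs aside, at the transition state, acetonitrile in the conductor-like model lowers the barrier in 31, raises it in 33 and leaves it about the same in 36: this step belongs to the 33 with the higher barrier; in SMD acetonitrile raises this step's barrier.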